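Look at this step with me: `C[C@@H:7]1[CH:4]=[C:3](C(F)(F)F)[CH2:2][N:8]=[N:9]1>>C/[CH:7]=[CH:4]/[C:3](C(F)(F)F)=[CH2:2].[N:8]#[N:9]`. On seeing these structures, the forecaster reasoned that the step should run strongly downhill, since the nitrogen pair would go from a double to a triple bond and the diene would gain conjugation.

What do you have in front of you? A six-membered ring runs through C7, C4, C3, C2, N8 and N9. C7 carries a methyl group, and C3 carries the trifluoromethyl group. C7-N9 and C2-N8 break. C7-C4 rises to a double bond, C3-C2 rises to a double bond, C4-C3 drops to a single bond, and N8-N9 ends as the triple bond of dinitrogen. The step drawn here, read from left to right, is a retro-Diels-Alder loss of dinitrogen from a 3,6-dihydropyridazine to a diene.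

From that downhill run, the forecaster concluded that the transition state should come early. It expected both breaking bonds to be moderately stretched and the ring to stay recognisable.

How high should the barrier be? The forecaster reasoned that a ring with a saturated carbon on each side of the azo group and a double bond opposite should lose dinitrogen readily. The barrier should therefore stay below what an all-carbon ring would need.

And the two breaking bonds? The forecaster argued that they should differ. It reasoned that the methyl group on C7 would better stabilise partial radical or cationic character in the stretched bond. The trifluoromethyl group on C3 should disfavour such character at the neighbouring C2. The forecaster expected C7-N9 to be the longer of the two at the transition state, with C2-N8 lagging somewhat.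

Now to the calculation. Unless something else is named, an energy here is an electronic energy at ωB97M-V/def2-TZVP on geometries from B3LYP-D3(BJ)/def2-SVP in the gas phase, and a barrier is counted from the minimum at the reactant end of the path. How high is the climb out of this ring? The calculation gives an 11.9 kcal/mol barrier in electronic energy above the minimum at the reactant end of the path at ωB97M-V/def2-TZVP//B3LYP-D3(BJ)/def2-SVP in the gas phase. The blind forecast of 27.0 kcal/mol for the barrier in electronic energy above the minimum at the reactant end of the path at ωB97M-V/def2-TZVP//B3LYP-D3(BJ)/def2-SVP in the gas phase came out 15.1 kcal/mol too high. For the step as a whole, you get a reaction energy of -35.7 kcal/mol in electronic energy between the minima at the two ends of the path at ωB97M-V/def2-TZVP//B3LYP-D3(BJ)/def2-SVP in the gas phase. The path has a single stage.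

Next, take the methyl side of the ring. The optimised structures have a C7-N9 distance of 1.52 Å at the reactant end of the path and a C7-N9 distance of 1.89 Å at the transition state. The forecast of 2.20 Å for C7-N9 came out 0.31 Å too long. On the methylene side, you find a C2-N8 distance of 1.51 Å at the reactant end of the path and a C2-N8 distance of 1.77 Å at the transition state. The forecast of 2.02 Å for C2-N8 came out 0.25 Å too long.

What do the bond orders add? By bond order is meant the Wiberg bond order in the IAO basis, by charge the IAO charge, at B3LYP-D3(BJ)/def2-SVP. The two bonds on their way out carry a bond order of 0.54 for C7-N9 at the transition state and a bond order of 0.63 for C2-N8. In the carbon chain you see a bond order of 1.29 for C7-C4, a bond order of 1.23 for C3-C2 and a bond order of 1.53 for C4-C3. The nitrogen pair stands at a bond order of 2.36 for N8-N9.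

How far has each breaking bond come? C7-N9 has covered 42% of the way to its product bond order, and C2-N8 has covered 34% of the way to its product bond order. On average the two breaking bonds stand at 38% of their change in bond order. The blind forecast that the transition state would be early holds: this is an early transition state.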